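`C/[N:5]=[N+:4](\C)[N-:2]c1c(F)c(F)c(F)c(F)c1F.Cl[C:8]#[CH:6]>>C[N:5]1[N:4](C)[N:2](c2c(F)c(F)c(F)c(F)c2F)[CH:6]=[C:8]1Cl`

`C/[N:5]=[N+:4](\C)[N-:2]C(=O)C(F)(F)F.Cl[C:8]#[CH:6]>>C[N:5]1[N:4](C)[N:2](C(=O)C(F)(F)F)[CH:6]=[C:8]1Cl`

The two reactions shown share their class: either one, taken from left to right as drawn, is a 1,3-dipolar cycloaddition of an azimine to an alkyne.

One group is changed between the two reactions, the group on N2: the pentafluorophenyl member has a pentafluorophenyl ring there, and the trifluoroacetyl member has a trifluoroacetyl group. The left-hand side of each reaction holds two molecules, an azimine and an alkyne. The azimine is an open chain of three nitrogens. N5 carries a methyl group and is drawn with a double bond to N4, N4 carries a methyl group and a positive charge, and N2 carries a negative charge and the changed group. The alkyne has a triple bond between C8, which carries the chlorine, and C6, which carries a hydrogen. The right-hand side of each reaction is a single neutral molecule with a ring of five atoms: N5, N4, N2, C6 and C8. In both members, the right-hand side has two new bonds, N5-C8 and N2-C6. None of the drawn bonds breaks. N5-N4 drops to a single bond, and C8-C6 drops to a double bond. The changed group is bonded directly to N2 on both sides, and N2 is one of the atoms whose bonds change. On the left-hand side, N2 is the charged end of the chain. On the right-hand side, it is a ring atom between N4 and C6. The atom of the group attached to N2 is a ring carbon in the pentafluorophenyl member and a carbonyl carbon in the trifluoroacetyl member.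

Two reaction energies within 1.0 kcal/mol of each other are too close to call; otherwise the more negative one is named as the lower; what is compared throughout is the electronic reaction energy in the gas phase; the structures of reactants and products were optimised once, at B3LYP-D3(BJ)/def2-SVP, and both levels use them; either member's reaction energy is a difference between the separate, relaxed molecules of the two sides: right-hand side less left-hand side.

Taken at B3LYP-D3(BJ)/def2-SVP, the reaction energy is -59.1 kcal/mol in the pentafluorophenyl member's case and -69.6 kcal/mol in the trifluoroacetyl member's: a difference of 10.5 kcal/mol, and the trifluoroacetyl member lies lower.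

For the reaction energy at B3LYP-D3(BJ)/def2-TZVP the calculation returns -49.9 kcal/mol for the pentafluorophenyl member and -59.1 kcal/mol for the trifluoroacetyl member; the two differ by 9.2 kcal/mol, with the trifluoroacetyl member the lower.

The difference, the trifluoroacetyl member's reaction energy less the pentafluorophenyl member's, is what a formal exchange would cost or give: the trifluoroacetyl member's reaction forwards together with the pentafluorophenyl member's backwards.

As the level changes, the pentafluorophenyl member's reaction energy shifts by +9.2 kcal/mol, the trifluoroacetyl member's by +10.5 kcal/mol; the difference was -10.5 kcal/mol and becomes -9.2 kcal/mol: a change of 1.3 kcal/mol.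

For this class the count runs over 570 pairs, which draw on 377 reactions: the median shift of a reaction energy is 9.5 kcal/mol in size, the median change of a difference 1.1 kcal/mol; eight in ten differences change by 1.8 kcal/mol or less; 447 pairs can be ranked at B3LYP-D3(BJ)/def2-SVP, and at B3LYP-D3(BJ)/def2-TZVP the ranking is unchanged in 411, reversed in none and lost, as too close, in 36; that count includes this pair.

Looking ahead to the next pair of this class, the difference at B3LYP-D3(BJ)/def2-SVP is kept as the estimate at B3LYP-D3(BJ)/def2-TZVP, with 1.8 kcal/mol either way covering eight cases out of ten; of the 447 ranked pairs the ranking survives in 411; one reaction energy alone shifts by 9.5 kcal/mol in the median, at least double the 1.1 kcal/mol of a difference; the 1.8 kcal/mol reflects how the differences scatter, not how accurate either level is.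

In this pair the difference changes by 1.3 kcal/mol, within the rule's 1.8 kcal/mol; the ranking is the same both times: the trifluoroacetyl member lies lower at B3LYP-D3(BJ)/def2-SVP and at B3LYP-D3(BJ)/def2-TZVP.

How often such an estimate holds was counted on some computed cases of the class; for further cases it may hold less often.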